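In `C[c:1]1[n:3][n:8][cH:4][n:9][n:5]1.c1csc([C:11]#[CH:7])c1>>C[C@:1]12[N:3]=[N:8][C@H:4]([N:9]=[N:5]1)[C:11](c1cccs1)=[CH:7]2`, a methyl group sits on C1 and a hydrogen on C4 of a six-membered ring made of four nitrogen atoms and two carbon atoms. C1 has N3 and N5 as its ring neighbours, and C4 has N8 and N9. On the alkyne, C7 carries a hydrogen, and C11 carries a thiophene ring, attached through the ring carbon next to sulfur. The step drawn here, read from left to right, is a Diels-Alder reaction of an azine with an alkyne. Two bonds form: C1-C7 and C4-C11. Each of the ring bonds C1-N3, C1-N5, N8-C4 and N9-C4 drops to a single bond, and each of N3-N8 and N5-N9 rises to a double bond. C7-C11, a triple bond in the alkyne, is a double bond in the product. The product is bicyclic, with three two-atom bridges between C1 and C4. C1 now bears the methyl group, N3, N5 and C7; C4 bears its hydrogen, N8, N9 and C11. Counted from the separated molecules: electronic energies, gas phase, geometries from B3LYP-D3(BJ)/def2-SVP throughout. From B3LYP/def2-SVP to B3LYP-D3(BJ)/def2-SVP this step's barrier goes from 23.0 kcal/mol to 14.0 kcal/mol: by -9.0 kcal/mol. Computed alike, 182 steps of its class show a median move of -9.1 kcal/mol; between -10.9 kcal/mol and -7.2 kcal/mol fall eight of ten moves: this step lies inside that span. For a next step computed alike expect the barrier at B3LYP-D3(BJ)/def2-SVP within 1.9 kcal/mol of its barrier at B3LYP/def2-SVP plus the class's median: in the class itself that held for eight of ten or more of the steps. Before anything is added, this step's two barriers stand 9.0 kcal/mol apart; once the median is added the distance is 0.1 kcal/mol (the sum: 13.9 kcal/mol): within the allowance. This step is itself among the 182 steps counted.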